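`N#CCC[C:7](CCC#N)=[O+:8][O-:1].C[OH:3]`

Which of the bonds C7-O3, O1-H3 and O3-H3 are made, and which are broken, in `N#CCC[C:7](CCC#N)=[O+:8][O-:1].C[OH:3]>>C[O:3][C:7](CCC#N)(CCC#N)[O:8][OH:1]`? The step drawn here, read from left to right, is an addition of the O-H bond of a single water or alcohol molecule across a carbonyl oxide, computed in the gas phase.

C7-O3 is a new bond, and O1-H3 is a new bond as well. O3-H3 is lost, as H3 passes from O3 to O1. C7-O8 drops to a single bond.

What stands on the left side? Two molecules. One is the carbonyl oxide, in which C7 is double-bonded to O8. O8 bears a formal positive charge, and O1, bonded to O8, bears a formal negative charge. The other is methanol, in which O3 carries a methyl group and H3.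

What else sits at C7? Two identical cyanoethyl chains, each made of two methylene units that end in a cyano group.

What stands on the right side? One molecule, with no formal charges. Its C7 bears four groups and no hydrogen: the methoxy group through O3, the oxygen O8 and the two chains. O8 is bonded to O1, and O1 carries the former H3, which makes a hydroperoxy group on C7.

Each reaction energy is taken between the separate, relaxed molecules of the two sides; the energies are electronic, in the gas phase; the geometries come from B3LYP-D3(BJ)/def2-SVP and stay the same at both levels. For this step the calculation gives a reaction energy of -44.8 kcal/mol at B3LYP-D3(BJ)/def2-SVP and of -36.6 kcal/mol at B3LYP-D3(BJ)/def2-TZVP; the shift is +8.2 kcal/mol. Among the 95 steps counted for this class, the same change of level shifts the reaction energy by +8.8 kcal/mol in the median, by +6.6 kcal/mol to +10.3 kcal/mol in eight of ten; this step, one of those counted, lies inside that span. For a further step of this class, the estimate of the reaction energy at B3LYP-D3(BJ)/def2-TZVP is the value at B3LYP-D3(BJ)/def2-SVP plus 8.8 kcal/mol, with a margin of 2.2 kcal/mol, that span's farthest reach from its median; it is the shift's spread that the margin measures: how near either level comes to the true value is another matter. On this step: -44.8 kcal/mol plus 8.8 kcal/mol gives -36.0 kcal/mol; the calculation at B3LYP-D3(BJ)/def2-TZVP has -36.6 kcal/mol, 0.6 kcal/mol away, inside the margin.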